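Two bonds to make in `O=[C:4]=[C:2](F)F.C[C:3]#[C:9]C(F)F>>C[C:3]1=[C:9](C(F)F)[C:2](F)(F)[C:4]1=O`: C2-C9 and C4-C3. Nothing in the drawing comes apart outright, but C2-C4 drops to a single bond, and C3-C9 goes from the triple bond of the alkyne to the double bond of the ring.

Now the partners, atom by atom, for later reference. On the left is `O=[C:4]=[C:2](F)F`: C4 carries the oxygen and is double-bonded to C2, and C2 carries the two fluorines. Next to it is `C[C:3]#[C:9]C(F)F`: C3 carries a methyl group, C9 carries a difluoromethyl group, and the triple bond joins the two. On the right is `C[C:3]1=[C:9](C(F)F)[C:2](F)(F)[C:4]1=O`. The drawn product holds a four-membered ring. Going round that ring, the atoms run C3, C9, C2, C4, and then back to C3. The alkyne has two different ends, and the drawing pairs C4 with the methyl end and C2 with the difluoromethyl end. Every substituent stays where it was: C2 keeps both fluorines, C3 its methyl group, C9 its difluoromethyl group, and C4 its oxygen, drawn double on both sides. No atom of either partner is lost.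

As drawn, from left to right, this step is a [2+2] cycloaddition of a ketene with an alkyne to a cyclobutenone.

Conventions for the numbers, so I can find them again. Here the level is B3LYP-D3(BJ)/def2-SVP in the gas phase, energies are told in electronic energy and a barrier is measured from the complex of the two partners, save where something else is named. Charges are IAO charges and bond orders are Wiberg bond orders in the IAO basis.

Where does the transition state lie? The transition state comes at 18% of the stretch of the path in which the bonds change.

How high is it? The calculation has a barrier that comes to 10.9 kcal/mol above the complex of the two partners, in electronic energy at B3LYP-D3(BJ)/def2-SVP in the gas phase, and beside it stands a barrier that comes to 13.5 kcal/mol above the complex of the two partners, in electronic energy at ωB97M-V/def2-TZVP//B3LYP-D3(BJ)/def2-SVP in the gas phase.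

How far have the two new bonds come at that saddle point? At the transition state the two forming bonds stand, on average, at 25% of their change in bond order; under 40% counts as early and over 60% as late, so it is early; the per cent of the stretch measures something else, the place on the way.

Which of the two new bonds has come further there? At the transition state, C2-C9 is less advanced than C4-C3.

Do the two new bonds change together or one after the other? Along the path C4-C3 changes before C2-C9.

Where on the stretch does each new bond reach the midpoint of its change? C4-C3 has made half of its change by 22% of the stretch of the path in which the bonds change, and C2-C9 has made half of its change by 62% of that stretch.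

Now to walk the path, with C4 and C3 as one pair of atoms to read and C2 and C9 as the other. At 25% of the stretch of the path in which the bonds change, the electronic energy at B3LYP-D3(BJ)/def2-SVP in the gas phase is 9.7 kcal/mol above the complex of the two partners, with C2-C9 at 2.64 Å (bond order 0.19), C4-C3 at 1.70 Å (0.60).

Same two pairs again, C4 with C3 and C2 with C9, further along. At 99% of that stretch the energy is -36.0 kcal/mol, with C2-C9 at 1.65 Å (bond order 0.89), C4-C3 at 1.49 Å (0.97).

The path goes on beyond the point at 99% of that stretch: the energy there is still 31.6 kcal/mol above the minimum at the product end of the path. For the whole step the calculation finds a reaction energy that comes to -67.6 kcal/mol between the minima at the two ends of the path, in electronic energy at B3LYP-D3(BJ)/def2-SVP in the gas phase.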